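`C/[N+:4]([CH2-:9])=[CH:1]\C#N.CC(=O)O[CH:6]=[CH2:2]`

On seeing the structures, the forecaster thought of a ylide adding across an alkene to close a five-membered ring. The bonds that have to appear are C1-C2 and C9-C6, both as new bonds. C1 bears the cyano group, C9 is the methylene end with the formal negative charge, C6 bears the acetoxy group, and C2 is the terminal carbon of the alkene.

What height would the climb have? The forecaster reasoned that the cyano group would pull charge away from C1 and leave C9 as the nucleophilic end. It reasoned that the acetoxy oxygen would feed charge toward C2 and leave C6 able to accept some. To the forecaster the drawn connectivity was the matched one, so the climb should stay moderate. The forecaster judged the ylide to be very reactive and the alkene only weakly activated, so the guessed height was above what a strongly accepting alkene would give.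

Which of the two new bonds would be tighter at the saddle point? The forecaster expected C1-C2 to be the closer and more developed contact. It thought that the carbon with the acetoxy group would be harder to reach, so that C9-C6 should stay longer.

Where along the path would the saddle point sit? The forecaster reasoned that a low climb with both contacts still long should mean an early one.

Now to the computed structures, and to names for the two molecules: partner A is `[CH2-:9]/[N+:4](C)=[CH:1]/C#N`, which bears C1, N4 and C9, and partner B is `[CH2:2]=[CH:6]OC(C)=O`, which bears C2 and C6. The endo saddle point carries a single imaginary frequency of 372i cm-1.

The contact at the cyano-bearing carbon comes up for inspection, and the optimised structure has C1-C2 measuring 2.45 Å at the transition state. The forecast of 2.22 Å for C1-C2 was 0.23 Å too short.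

At the other end of the ylide, the same geometry shows C9-C6 measuring 2.30 Å. For this contact, the forecast of 2.40 Å for C9-C6 was 0.10 Å too long, which counts as a hit. The guess that C1-C2 would be the closer contact does not hold, however, as C9-C6 is the shorter of the two.

How far has the bonding come at these distances? A convention is needed here: by bond order is meant the Wiberg bond order in the IAO basis, by charge the IAO charge, at B3LYP-D3(BJ)/def2-SVP. By that count C1-C2 has covered 26% of the way to its product bond order at the transition state, and C9-C6 has covered 30% of the way to its product bond order. Over both, on average the two forming bonds stand at 28% of their change in bond order. On the position of the saddle point, the blind forecast that the transition state would be early holds: this is an early transition state.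

What remains is the energy, and its convention comes with it: the level is M06-2X/def2-TZVP//B3LYP-D3(BJ)/def2-SVP in the gas phase and the energies are given in electronic energy, unless something else is named; a barrier is counted from the separated molecules. The geometry level by itself yields a barrier of -1.6 kcal/mol in electronic energy above the separated molecules at B3LYP-D3(BJ)/def2-SVP in the gas phase. The splitting of that value starts with the cost of deforming the molecules, where the electronic distortion energy of partner A at B3LYP-D3(BJ)/def2-SVP in the gas phase, 8.8 kcal/mol, is larger than that of partner B, 6.1 kcal/mol. Against this cost stands an electronic interaction energy of -16.4 kcal/mol between the two distorted partners at the transition state at B3LYP-D3(BJ)/def2-SVP in the gas phase. Ring closure ends in a reaction energy of -60.9 kcal/mol in electronic energy between the separate, relaxed molecules of the two sides at M06-2X/def2-TZVP//B3LYP-D3(BJ)/def2-SVP in the gas phase. The single-point energies on the same geometries lead to a barrier of 2.0 kcal/mol in electronic energy above the separated molecules at M06-2X/def2-TZVP//B3LYP-D3(BJ)/def2-SVP in the gas phase. The blind forecast of 11.0 kcal/mol for the barrier in electronic energy above the separated molecules at M06-2X/def2-TZVP//B3LYP-D3(BJ)/def2-SVP in the gas phase was 9.0 kcal/mol too high.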